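Notes to self on the loss of carbon dioxide from the bridged lactone `CC(C)(C)[C:4]1=[CH:8][C@:11]2(Cl)[C:7](=O)[O:6][C@H:10]1[CH:1]=[CH:2]2`. The forecaster could see the drawn structures, the list of bonds that change, the level of theory and the medium. It could see no energy, no length and no bond order from the calculation.

What the drawing says. The reactant is a six-membered carbon ring made of C4, C8, C11, C2, C1 and C10. A lactone bridge made of C7 and O6 spans it from C11 to C10. C11 carries the chlorine and C4 carries the tert-butyl group. Two bonds break: C11-C7 breaks and C10-O6 breaks. That sets the bridge free as `O=C=O` and leaves the arene `CC(C)(C)c1cccc(Cl)c1`. The whole step with labels is `CC(C)(C)[C:4]1=[CH:8][C@:11]2(Cl)[C:7](=O)[O:6][C@H:10]1[CH:1]=[CH:2]2>>O=[C:7]=[O:6].CC(C)(C)[c:4]1[cH:10][cH:1][cH:2][c:11](Cl)[cH:8]1`.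

Now the forecast, retold briefly. The forecaster reasoned that a bicyclic lactone going to a benzene ring plus a very stable small molecule should release a great deal of energy. From that it expected an early transition state, with the breaking bonds only moderately stretched. The forecaster judged the carbon-oxygen bond to be the weaker and more polar of the two breaking bonds, so it expected that bond to be the more stretched one at the saddle point. The forecaster thought the chlorine would weaken the adjacent bridgehead bond, so that the carbon-carbon distance should come out only slightly below the carbon-oxygen one. For the barrier, the forecaster assumed that such extrusions go under mild heating, and it expected the developing benzene ring to bring the value below that of an ordinary retro-cycloaddition.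

On to the computed geometry, starting with the bridgehead carbon-carbon bond. The optimised structures have C11-C7 at 1.57 Å at the reactant end of the path, and the saddle point has C11-C7 at 1.81 Å at the transition state. For this distance, the forecast of 2.10 Å for C11-C7 is 0.29 Å longer than the calculated value.

The carbon-oxygen bond is next. The starting minimum shows C10-O6 at 1.46 Å at the reactant end of the path, against C10-O6 at 1.89 Å at the transition state. The forecast of 2.20 Å for C10-O6 is 0.31 Å longer than the calculated value.

Lengths alone do not tell me how much bonding is left, so I want bond orders. Convention for these: bond orders are Wiberg bond orders in the IAO basis and charges are IAO charges, at B3LYP-D3(BJ)/def2-SVP. At the saddle point the calculation finds a C11-C7 bond order of 0.59 at the transition state and a C10-O6 bond order of 0.47. Expressed as progress, C11-C7 stands at 33% of its change in bond order, and C10-O6 stands at 47% of its change in bond order. The bridge itself shows an O6-C7 bond order of 1.40. In the ring, the two drawn double bonds stand at a C2-C1 bond order of 1.71 and a C8-C4 bond order of 1.69. As an overall figure, the two breaking bonds have made 40% of their change in bond order on average. About the course of the path, along the path the bonds change in one stage. Where the saddle point sits along the way: the blind forecast that the transition state would be early does not hold: the saddle point is central.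

Charges, each atom at both points. On the bridge oxygen I note -0.33 e on O6 at the reactant end of the path and -0.39 e on O6 at the transition state. On its ring partner there is 0.07 e on C10 at the reactant end of the path and 0.06 e on C10 at the transition state.

Energies come at the end. Convention to remember: barriers are counted from the minimum at the reactant end of the path; unless something else is named they are given in electronic energy, in the gas phase, at ωB97M-V/def2-TZVP//B3LYP-D3(BJ)/def2-SVP. The step as a whole comes with a reaction energy of -48.0 kcal/mol in electronic energy between the minima at the two ends of the path at ωB97M-V/def2-TZVP//B3LYP-D3(BJ)/def2-SVP in the gas phase. The climb to the saddle point is a barrier in electronic energy above the minimum at the reactant end of the path at ωB97M-V/def2-TZVP//B3LYP-D3(BJ)/def2-SVP in the gas phase that comes to 19.6 kcal/mol. Against that number, the blind forecast of 27.0 kcal/mol for the barrier in electronic energy above the minimum at the reactant end of the path at ωB97M-V/def2-TZVP//B3LYP-D3(BJ)/def2-SVP in the gas phase lies 7.4 kcal/mol over the calculated value.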